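In the aryl azide `[N-:6]=[N+:1]=[N:5]c1cccc(Cl)c1` the chlorophenyl ring sits on N5, the central nitrogen N1 bears no group, and N6 stands at the open end of the chain. In the alkene `[CH2:9]=[C:7](C#N)C#N` both cyano groups sit on C7, and C9 is a bare methylene end carrying two hydrogens. Either end of the azide can meet either end of the alkene, and this gives a fork with two orientations. Each orientation makes two new bonds and closes a five-membered ring of three nitrogens and two carbons.

The substituted carbon at terminal nitrogen path is drawn as `Clc1cccc([N:5]=[N+:1]=[N-:6])c1.N#C[C:7](C#N)=[CH2:9]>>N#C[C:7]1(C#N)[N:6]=[N:1][N:5](c2cccc(Cl)c2)[CH2:9]1`. Here N5-C9 forms and N6-C7 forms, and in the product the aryl-bearing N5 is bonded to the methylene carbon C9. The substituted carbon at substituted nitrogen path is drawn as `Clc1cccc([N:5]=[N+:1]=[N-:6])c1.N#C[C:7](C#N)=[CH2:9]>>N#C[C:7]1(C#N)[N:5](c2cccc(Cl)c2)[N:1]=[N:6][CH2:9]1`. Here N5-C7 forms and N6-C9 forms, and in the product N5 is bonded to the cyano-bearing C7.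

From the structures alone, one would expect the azide to act as the nucleophilic partner toward the alkene. The forecaster mistook N6 for the nucleophilic end of the azide and N5 for the electrophilic end, whereas in an azide the substituted nitrogen is the nucleophilic end and the terminal nitrogen the electrophilic one. It expected the empty orbital of the alkene to have its largest coefficient on C9. The forecaster reasoned that large should match large, which on its mistaken view of the azide would pair N6 with C9. With that pairing, negative character on C7 should be stabilised by both cyano groups, and positive character on N5 should be delocalised into the ring. On the same view, the forecaster judged that the pairing of N5 with C9 would build charge in the wrong places. The forecaster expected that the substituted carbon at substituted nitrogen path would have the lower barrier, and it guessed how far the other path would lie above it.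

Energies are given in electronic energy at ωB97M-V/def2-TZVP//B3LYP-D3(BJ)/def2-SVP in the gas phase and a barrier is counted from the separated molecules, unless something else is named. As to the two barriers, the blind forecast that the substituted carbon at substituted nitrogen path would have the lower barrier does not hold: the barrier in electronic energy above the separated molecules at ωB97M-V/def2-TZVP//B3LYP-D3(BJ)/def2-SVP in the gas phase on the substituted carbon at terminal nitrogen path, 16.0 kcal/mol, is lower than that on the substituted carbon at substituted nitrogen path, 18.2 kcal/mol. The blind forecast of 3.0 kcal/mol for the gap by which the substituted carbon at substituted nitrogen path would lie below the other, both barriers taken in electronic energy above the separated molecules at ωB97M-V/def2-TZVP//B3LYP-D3(BJ)/def2-SVP in the gas phase, came out 5.2 kcal/mol too large. In the calculation, the substituted carbon at terminal nitrogen path is favoured over the substituted carbon at substituted nitrogen path, of the paths computed, and the barrier in electronic energy above the separated molecules at ωB97M-V/def2-TZVP//B3LYP-D3(BJ)/def2-SVP in the gas phase of the substituted carbon at terminal nitrogen path lies 2.2 kcal/mol below that of the substituted carbon at substituted nitrogen path. For the same two paths, the barrier in electronic energy above the separated molecules at B3LYP-D3(BJ)/def2-SVP in the gas phase on the substituted carbon at substituted nitrogen path, 11.2 kcal/mol, and that on the substituted carbon at terminal nitrogen path, 11.2 kcal/mol, are about the same. Beyond the transition states lie the products `N#CC1(C#N)CN(c2cccc(Cl)c2)N=N1` and `N#CC1(C#N)CN=NN1c1cccc(Cl)c1`, and for these two rings the reaction energy in electronic energy between the separate, relaxed molecules of the two sides at ωB97M-V/def2-TZVP//B3LYP-D3(BJ)/def2-SVP in the gas phase on the substituted carbon at substituted nitrogen path, -20.0 kcal/mol, and that on the substituted carbon at terminal nitrogen path, -20.3 kcal/mol, are about the same.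

The transition states themselves remain to be compared bond by bond. Charges are IAO charges and bond orders are Wiberg bond orders in the IAO basis, at B3LYP-D3(BJ)/def2-SVP. The transition state is early in both paths. For the progress of the new bonds, the mean share of their change in bond order that the two forming bonds have made at the transition state of the substituted carbon at substituted nitrogen path, 38%, and that at the transition state of the substituted carbon at terminal nitrogen path, 37%, are about the same. How evenly the two new bonds advance is a separate question, and here the synchronicity at the transition state of the substituted carbon at substituted nitrogen path, 0.63, is smaller than that at the transition state of the substituted carbon at terminal nitrogen path, 0.71. Looking at the individual bonds, at the transition state of the substituted carbon at substituted nitrogen path, N5-C7 is less advanced than N6-C9.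

The reacting atoms also carry charges, with N5 with a charge of -0.13 e at the transition state of the substituted carbon at terminal nitrogen path, C9 with a charge of -0.18 e and C7 with a charge of -0.12 e. The same atoms on the other path show N5 with a charge of -0.15 e at the transition state of the substituted carbon at substituted nitrogen path, C7 with a charge of -0.08 e and C9 with a charge of -0.21 e. For the terminal nitrogen itself, the charge on N6 at the transition state of the substituted carbon at terminal nitrogen path, -0.08 e, is more positive than that at the transition state of the substituted carbon at substituted nitrogen path, -0.13 e. Does the charge on N6 at the transition state go along with the barrier in this pair?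

In this pair the lower barrier in electronic energy above the separated molecules at ωB97M-V/def2-TZVP//B3LYP-D3(BJ)/def2-SVP in the gas phase goes with the less negative charge on N6 at the transition state.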